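`[CH2:1]=[N+:6]=[N-:3].CC(C)N(C)[C:5]#[N:8]>>CC(C)N(C)[C:5]1=[N:8][N:3]=[N:6][CH2:1]1`

`C[CH:1]=[N+:6]=[N-:3].CC(C)N(C)[C:5]#[N:8]>>CC(C)N(C)[C:5]1=[N:8][N:3]=[N:6][C@@H:1]1C`

Each of the two reactions drawn here, read from left to right, is a 1,3-dipolar cycloaddition of a diazo compound to a cyano group.

The hydrogen member and the methyl member share one partner: C5 triply bonded to N8, with C5 attached to an amine nitrogen that carries a methyl group and an isopropyl group. The other molecule is a diazo compound, a chain of C1, N6 and N3 with a formal positive charge on N6 and a formal negative charge on N3. It is diazomethane in the hydrogen member and diazoethane in the methyl member. In both reactions two bonds form, C1-C5 and N3-N8, so the two ends of the diazo chain close onto the two atoms of the cyano group. No atom leaves either molecule. C1-N6 drops to a single bond, and C5-N8 drops to a double bond. The one change between the members is on C1: the hydrogen member has two hydrogens there, and in the methyl member a methyl group replaces one of them. That group sits directly on an atom that takes on a new bond. Each product is a five-membered ring of C1, N6, N3, N8 and C5, with the amine nitrogen still on C5. In the methyl member's product, C1 is a stereocentre, drawn as one mirror form.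

The numbers compared are electronic energies at B3LYP-D3(BJ)/def2-SVP; both media use one set of geometries, optimised in the gas phase; the two barriers have the same kind of zero: the separated molecules; which barrier is the lower is said only for gaps over 1.0 kcal/mol.

For the hydrogen member the barrier in the gas phase is 18.7 kcal/mol, for the methyl member it is 16.7 kcal/mol: the two lie 2.0 kcal/mol apart, and the methyl member has the lower barrier.

In a conductor-like polarizable continuum model of acetonitrile, the hydrogen member has a barrier of 19.0 kcal/mol and the methyl member one of 17.5 kcal/mol: the two lie 1.5 kcal/mol apart, and the methyl member has the lower barrier.

The barriers move by +0.3 kcal/mol for the hydrogen member and by +0.8 kcal/mol for the methyl member between the gas phase and the conductor-like model of acetonitrile: the gap (the methyl member's barrier less the hydrogen member's) goes from -2.0 kcal/mol to -1.5 kcal/mol and so moves by 0.5 kcal/mol.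

Over 32 counted pairs, made of 31 reactions of this class, a barrier's move has a median size of 0.9 kcal/mol, a gap's move one of 1.0 kcal/mol, and eight of ten gaps move by no more than 2.3 kcal/mol; the order that is called in the gas phase, in 23 pairs, stands in the conductor-like model of acetonitrile in 20, is turned round in none and is too close to call in 3; this pair is one of those counted.

As for a further pair of this class, take the gap in the gas phase as the estimate of the gap in the conductor-like model of acetonitrile, usually to within 2.3 kcal/mol; a barrier by itself moves by 0.9 kcal/mol in the median, no further than a gap (1.0 kcal/mol); none of these numbers says how accurate the continuum model is.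

This pair's gap moves by 0.5 kcal/mol, within the allowance of 2.3 kcal/mol; the order of the two holds, with the methyl member the lower in the gas phase as in the conductor-like model of acetonitrile.

How often such an estimate holds was counted on some computed cases of the class; for further cases it may hold less often.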